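In `C[C:3]1=[C:6](c2cccc(F)c2)[CH2:1][C:9](=[O:4])[CH2:7]1>>C[C:3]([C:6](c1cccc(F)c1)=[CH2:1])=[CH2:7].[C-:9]#[O+:4]` the bonds that have to break are C1-C9 and C7-C9, and both of them run to the carbonyl carbon. The step drawn here, read from left to right, is a cheletropic loss of carbon monoxide from a cyclic ketone to a diene.

Start with the reactant, `C[C:3]1=[C:6](c2cccc(F)c2)[CH2:1][C:9](=[O:4])[CH2:7]1`. It has a five-membered ring of carbon atoms, running C1, C6, C3, C7, C9 and back to C1. C9 is the ketone carbon, double-bonded to O4, and its two ring neighbours, C1 and C7, are methylene carbons with two hydrogens each. The ring double bond joins C3 and C6, the two ring atoms that have no bond to C9. C3 bears a methyl group. C6 bears an aryl group, a phenyl ring with fluorine meta to the point of attachment. Neither of these substituents stands on an atom that loses a bond to C9. No hydrogen moves in this step: C1 and C7 each keep their two.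

Now the carbon skeleton that stays behind. C1-C6 rises to a double bond, C3-C7 rises to a double bond, and C6-C3 drops to a single bond. That gives the diene `[CH2:7]=[C:3](C)[C:6](=[CH2:1])c1cccc(F)c1`, an open chain with the five-membered ring gone: C1 and C7 are methylene ends, C3 bears the methyl group and C6 bears the aryl group. C9-O4 rises to a triple bond, and C9 and O4 form a separate molecule, carbon monoxide, `[C-:9]#[O+:4]`, drawn with a formal minus charge on C9 and a formal plus charge on O4.

The geometries come from B3LYP-D3(BJ)/def2-SVP; the barriers, electronic energies in the gas phase, count from the reactant at its lowest located minimum. The barrier of this step: 56.1 kcal/mol at B3LYP-D3(BJ)/def2-SVP; 52.4 kcal/mol at B3LYP-D3(BJ)/def2-TZVP; the move, -3.7 kcal/mol. That move has a median of -3.5 kcal/mol in its class (378 steps computed alike) and runs from -4.0 kcal/mol to -2.7 kcal/mol in eight of ten: this step lies inside that span. The barrier at B3LYP-D3(BJ)/def2-SVP with the class's median added came within 0.8 kcal/mol of the barrier at B3LYP-D3(BJ)/def2-TZVP in eight of ten or more of these steps: allow for as much on a next step of the class. This step's own sum, 52.6 kcal/mol, misses its barrier at B3LYP-D3(BJ)/def2-TZVP by 0.2 kcal/mol: within the allowance.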